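`CC/[CH:6]=[N+:3](/C)[CH2-:4].C1COC([C:8]#[CH:5])O1`

What happens to the atoms in this step, and how firm is the barrier that goes with it?

The bonds to be made are C6-C5 and C4-C8, in the reaction `CC/[CH:6]=[N+:3](/C)[CH2-:4].C1COC([C:8]#[CH:5])O1>>CC[C@@H:6]1[N:3](C)[CH2:4][C:8](C2OCCO2)=[CH:5]1`. The step drawn here, read from left to right, is a 1,3-dipolar cycloaddition of an azomethine ylide to an alkyne. In the ylide, N3 carries the formal positive charge and a methyl group. It is double-bonded to C6, which bears one hydrogen and an ethyl group, and single-bonded to C4, a methylene end with the formal negative charge. In the alkyne, the terminal carbon C5 bears one hydrogen and is triply bonded to C8. C8 bears a saturated five-membered ring of three carbons and two oxygens, and both oxygens sit on the ring carbon joined to C8. In the same step, C6-N3 drops to a single bond and C5-C8 drops to a double bond. New in the product is a five-membered ring containing one nitrogen, with the formal charges gone from N3 and C4. C4 is now a ring methylene, C6 is a stereocentre drawn with one configuration, and C5 and C8 are the two carbons of the ring's double bond.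

Electronic energies in the gas phase, barriers from the complex of the two partners; both levels on geometries from B3LYP-D3(BJ)/def2-SVP. Between M06-2X/def2-TZVP and ωB97M-V/def2-TZVP this step's barrier moves by -0.6 kcal/mol: from 3.4 kcal/mol to 2.8 kcal/mol. In its class the 37 steps computed alike have a median move of -0.3 kcal/mol; eight of ten are found in the span from -0.8 kcal/mol to -0.1 kcal/mol: this step lies inside that span. The class's median move is small, -0.3 kcal/mol, so it is the allowance that counts; take the barrier at M06-2X/def2-TZVP of a next step computed alike and add the median of its class; the barrier at ωB97M-V/def2-TZVP should lie within 0.5 kcal/mol of that: eight of ten or more of the counted steps lay inside. Before anything is added, this step's two barriers stand 0.6 kcal/mol apart; after the median is added the sum, 3.1 kcal/mol, stands 0.3 kcal/mol away, within the allowance. This step is itself among the 37 steps counted.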